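At the reactant end of the path, each bond stands as drawn on the left of this scheme: `CC/[CH:4]=[N+:9](/C)[O-:2].O=C/[CH:3]=[CH:7]/C(F)(F)F>>CC[C@@H:4]1[N:9](C)[O:2][C@H:3](C=O)[C@H:7]1C(F)(F)F`. As drawn, from left to right, this step is a 1,3-dipolar cycloaddition of a nitrone to an alkene.

In the nitrone, C4 carries an ethyl group and a hydrogen and is double-bonded to N9. N9 carries a methyl group and a positive formal charge, and its other neighbour, O2, carries a negative formal charge. In the alkene, a double bond joins C3 to C7; C3 carries the formyl group and C7 carries the trifluoromethyl group.

The labels on the right of the scheme show what has to change. The new bonds are C4-C7 and O2-C3. C4-N9 drops to a single bond, and C7-C3 drops to a single bond. The drawn product holds a five-membered ring. Its ring runs from N9 through O2, C3, C7 and C4 back to N9. In the product, N9 and O2 carry no formal charge. The ethyl group stays on C4, the trifluoromethyl group on C7 and the formyl group on C3, and each of these three ring carbons is drawn with a defined configuration. The path discussed here has an exo transition state, with the formyl group as reference group, and it is s-cis at the carbonyl group on C3.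

What the structures leave open is the course of the path. The setting, unless another is named: electronic energy, B3LYP-D3(BJ)/def2-SVP, the gas phase, with a barrier measured from the complex of the two partners. The bond orders are of Wiberg's kind, in the IAO basis. The path runs in one stage.

Where does the transition state lie on the path? The transition state is reached at 48% of the stretch of the path in which the bonds change. The atoms to read there are C4 and C7, then O2 and C3: at 48% of the stretch of the path in which the bonds change, the electronic energy at B3LYP-D3(BJ)/def2-SVP in the gas phase is 11.0 kcal/mol above the complex of the two partners, with C4-C7 at 2.05 Å (bond order 0.47), O2-C3 at 2.20 Å (0.31).

How high is the barrier at this point? The calculation gives an 11.0 kcal/mol barrier in electronic energy above the complex of the two partners at B3LYP-D3(BJ)/def2-SVP in the gas phase. Beside it stands a 14.8 kcal/mol barrier in electronic energy above the complex of the two partners at ωB97M-V/def2-TZVP//B3LYP-D3(BJ)/def2-SVP in the gas phase.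

How far have the bond changes come at the transition state? Judged by how far the bond changes have come at the transition state, 39% on average (under 40% early, over 60% late), the transition state is early; the per cent of the stretch says where it lies on the way, which is another measure. Which of the two new bonds has come further there? At the transition state, C4-C7 is further along than O2-C3.

Do C4-C7 and O2-C3 change together, or one after the other? Along the path C4-C7 changes before O2-C3. Along the same stretch, C4-C7 is half changed at 49% of the stretch of the path in which the bonds change, and O2-C3 is half changed at 66% of that stretch.

C4 with C7 and O2 with C3 are the pairs to read once more: at 99% of the stretch of the path in which the bonds change, the electronic energy at B3LYP-D3(BJ)/def2-SVP in the gas phase is 9.4 kcal/mol below the complex of the two partners, with C4-C7 at 1.59 Å (bond order 0.92), O2-C3 at 1.56 Å (0.87).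

The path goes on beyond the point at 99% of that stretch: the energy there is still 7.7 kcal/mol above the minimum at the product end of the path. The step carries a reaction energy that comes to -17.1 kcal/mol in electronic energy between the minima at the two ends of the path at B3LYP-D3(BJ)/def2-SVP in the gas phase.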